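What happens in this step as drawn, and what should I allow for on its barrier?

The groups on the reacting atoms can all be read from the drawing: `Fc1ccccc1/[CH:5]=[CH:4]/[CH2:1][SiH3:2]>>Fc1ccccc1[C@@H:5]([CH:4]=[CH2:1])[SiH3:2]`. The step drawn here, read from left to right, is a 1,3-silyl shift of an allylsilane.

Take the left side atom by atom. Si2 carries three hydrogens and has one carbon neighbour, the methylene carbon C1. C1 carries two hydrogens and is joined to C4. C4 and C5 are the two carbons of the double bond, which is drawn trans, and each of them bears one hydrogen. The methylene carbon stands on C4, and the group on C5 is a fluorophenyl group. Its fluorine sits on the ring carbon right beside the ring carbon attached to C5. The benzene ring has no other substituent, and silicon has no substituent beyond its hydrogens.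

Now compare the two sides of the arrow. The Si2-C1 bond breaks and the Si2-C5 bond forms. The C4-C5 bond drops to a single bond. The C1-C4 bond rises to a double bond. The chain of C1, C4 and C5 stays joined throughout, and no carbon-hydrogen bond changes in the drawing. The fluorophenyl group also stays on its carbon.

The product, `[CH2:1]=[CH:4][C@@H:5]([SiH3:2])c1ccccc1F`, has a new terminal vinyl group, with C1 as its methylene end. It also has a new stereocentre at C5, which now bears the silyl group, the fluorophenyl group, one hydrogen and C4.

Electronic energies in the gas phase, barriers from the reactant at its lowest located minimum; both levels on geometries from B3LYP-D3(BJ)/def2-SVP.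

46.9 kcal/mol at B3LYP-D3(BJ)/def2-SVP, 46.1 kcal/mol at B3LYP-D3(BJ)/def2-TZVP: this step's barrier moves by -0.8 kcal/mol between the two.

Over 138 steps of the class, computed alike, that change has a median of -1.3 kcal/mol; its middle eight tenths run from -1.6 kcal/mol to -0.9 kcal/mol: this step lies over the upper end of that span.

For a next step of this class computed alike: add the class's median to the barrier at B3LYP-D3(BJ)/def2-SVP and allow for 0.4 kcal/mol: in eight of ten or more of these steps the sum lay that near the barrier at B3LYP-D3(BJ)/def2-TZVP.

For this step the sum did not come within the allowance: 45.6 kcal/mol, 0.5 kcal/mol from its barrier at B3LYP-D3(BJ)/def2-TZVP; without the median added the miss is 0.8 kcal/mol; this step is itself among the 138 steps counted.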